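In `C/[N:11]=[N:4]/[NH2:3]` a methyl group sits on N11, and N11 is doubly bonded to N4. N4 in turn carries the amino nitrogen N3, which holds H3. In `C[CH2:6][CH:5](N)[CH3:9]` the amino group sits on C5, and two carbons stand next to it: C9, a methyl carbon that holds H9, and C6, a methylene carbon with a further methyl group on it.

What do these two molecules become? The reaction as drawn is `C/[N:11]=[N:4]/[NH2:3].C[CH2:6][CH:5](N)[CH3:9]>>N[CH:5]=[CH2:9].C[CH3:6].[H]/[N:3]=[N:4]/[NH:11]C`. C5 keeps its amino group and stays joined to C9 in `C=CN`. C6 keeps its methyl group and ends up in `CC`. The three nitrogens stay in one chain in `[H]/N=N/NC`.

Which bonds have to change for that? Two bonds form, C6-H3 and H9-N11. Three break: N3-H3, C9-H9 and C5-C6. H3 passes from N3 to C6, and H9 passes from C9 to N11. In the nitrogen chain, N3-N4 rises to a double bond and N4-N11 drops to a single bond. On the carbon side, C5-C9 rises to a double bond.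

How many atoms take part? At the transition state the reacting atoms form a ring of eight atoms: C6, H3, N3, N4, N11, H9, C9 and C5, in that sequence around it.

The drawing leaves the rest open. How high is the barrier? Where does the transition state lie? And do these bonds change together or one after the other? The path itself can answer, starting from the reactant end.

Unless something else is named, an energy here is an electronic energy at B3LYP-D3(BJ)/def2-SVP in the gas phase, and a barrier is counted from the complex of the two partners. The bond orders are of Wiberg's kind, in the IAO basis. The atoms to look at are H3, which stands between N3 and C6, and H9, which stands between C9 and N11, along with the pair C5 and C6. At 25% of the stretch of the path in which the bonds change the electronic energy at B3LYP-D3(BJ)/def2-SVP in the gas phase is 56.6 kcal/mol above the complex of the two partners, with C6-H3 at 1.76 Å (bond order 0.12), H9-N11 at 2.09 Å (0.05), N3-H3 at 1.05 Å (0.76), C9-H9 at 1.10 Å (0.89), C5-C6 at 2.23 Å (0.61).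

Where, then, is the highest point of the path? The transition state comes at 37% of the stretch of the path in which the bonds change, and judged by how far the bond changes have come, the transition state is central.

How high is that point? For this saddle point the calculation finds a barrier in electronic energy above the complex of the two partners at B3LYP-D3(BJ)/def2-SVP in the gas phase that comes to 70.6 kcal/mol. Beside it stands a barrier in electronic energy above the complex of the two partners at ωB97M-V/def2-TZVP//B3LYP-D3(BJ)/def2-SVP in the gas phase that comes to 80.3 kcal/mol.

Do the bonds move as one set, or in turn? The path runs in two stages through a single transition state, with no minimum between them. Along the path C6-H3 changes before C9-H9, and along the path C5-C6 changes before H9-N11. Within each hydrogen's passage, along the path N3-H3 and C6-H3 change together, and along the path C9-H9 and H9-N11 change together.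

The next thing to look at is the far side of the ring, where H9 stands between C9 and N11, and with it the distance between C5 and C6. At 99% of the stretch of the path in which the bonds change the electronic energy at B3LYP-D3(BJ)/def2-SVP in the gas phase is 33.2 kcal/mol above the complex of the two partners, with C6-H3 at 1.09 Å (bond order 0.93), H9-N11 at 1.08 Å (0.75), N3-H3 at 2.21 Å (0.03), C9-H9 at 1.76 Å (0.13), C5-C6 at 3.02 Å (0.00).

At 99% of that stretch the path is not yet at its end: the energy there lies 21.5 kcal/mol above the minimum at the product end of the path. The path has a reaction energy in electronic energy between the minima at the two ends of the path at B3LYP-D3(BJ)/def2-SVP in the gas phase that comes to 11.7 kcal/mol.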